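`Cc1ccc([C:8](=[O:2])/[CH:9]=[CH:1]\[O:5][SiH3:3])cc1`

Reading the drawing: C8 carries the para-methylphenyl ring and a doubly bonded O2, its neighbour C9 carries one hydrogen, C1 carries one hydrogen and O5, and O5 carries the silyl group, whose Si3 holds three hydrogens. The reaction as drawn: `Cc1ccc([C:8](=[O:2])/[CH:9]=[CH:1]\[O:5][SiH3:3])cc1>>Cc1ccc(/[C:8]([O:2][SiH3:3])=[CH:9]/[CH:1]=[O:5])cc1`. As drawn, from left to right, this step is a 1,5-shift of a silyl group between the two oxygens of a silyl enol ether of a 1,3-dicarbonyl compound.

The reactant is an aryl ketone at C8. Its carbonyl oxygen O2 has no other partner. From C8 the chain runs through C9 to C1, with a double bond between C9 and C1, drawn with C8 and O5 on the same side of it. O5 has two single bonds, one to C1 and one to Si3.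

The five atoms O2, C8, C9, C1 and O5 make an unbranched chain, and Si3 starts on one end of it and finishes on the other. One bond forms and one breaks: O2-Si3 forms, and O5-Si3 breaks. The other four changes lie inside the chain. C8-C9 rises to a double bond, and C1-O5 rises to a double bond. O2-C8 drops to a single bond, and C9-C1 drops to a single bond. The para-methylphenyl ring with its methyl group and the three hydrogens on Si3 stay as drawn.

New in the product: O2 holds the silyl group, and O5 is a carbonyl oxygen with no other partner. C1 is now an aldehyde carbon bearing its hydrogen. C8 bears the ring, O2 and a double bond to C9, drawn with O2 and C1 on the same side of it.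

Counted from the reactant at its lowest located minimum; in this class one molecule passes through the saddle point; all at B3LYP-D3(BJ)/def2-SVP, geometries and harmonic frequencies too, as an ideal gas at 298.15 K and 1 atm. The Gibbs free energy of activation is the electronic barrier plus the changes in zero-point energy and thermal enthalpy, plus the entropy term, which is minus the temperature times the change in entropy. A correction of +0.9 kcal/mol leads from 5.2 kcal/mol in electronic energy to 6.1 kcal/mol in free energy. The entropy term alone comes to +1.7 kcal/mol: a single molecule keeps its translation and nearly all its rotation on the way to the saddle point. Four in five of 106 counted reactions of the class show a correction from +0.4 kcal/mol to +2.2 kcal/mol, median +1.2 kcal/mol; here it lies inside that range. For a further reaction of the class: its electronic barrier plus 1.2 kcal/mol, margin 1.0 kcal/mol: enough in at least four of five counted reactions. Here: 5.2 kcal/mol plus 1.2 kcal/mol makes 6.4 kcal/mol, against 6.1 kcal/mol computed: 0.3 kcal/mol apart, inside the margin.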